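`C[c:4]1[n:7][n:6](-c2ccc(Cl)cc2)[c:1](=O)[o:8]1>>C[C:4]#[N+:7][N-:6]c1ccc(Cl)cc1.O=[C:1]=[O:8]`

`C[c:4]1[n:7][n:6](C2CCCC2)[c:1](=O)[o:8]1>>C[C:4]#[N+:7][N-:6]C1CCCC1.O=[C:1]=[O:8]`

Taken from left to right as drawn, the one reaction is a loss of carbon dioxide from a 1,3,4-oxadiazol-2(3H)-one to a nitrile imine and so is the other.

The 4-chlorophenyl member and the cyclopentyl member start from the same five-membered ring. In ring order its atoms are C1, O8, C4, N7 and N6; C1 carries a carbonyl oxygen outside the ring, and C4 carries a methyl group. That single ring molecule is all that stands on the left-hand side of each reaction. The right-hand side holds two molecules: carbon dioxide, made up of C1, O8 and the carbonyl oxygen, and an open chain that runs from the methyl group through C4 and N7 to N6, with a formal plus charge on N7 and a formal minus charge on N6. Two bonds are gone, C4-O8 and N6-C1, so the ring no longer exists. C1-O8 rises to a double bond, and C4-N7 rises to a triple bond. The one group that differs is the one on N6: a 4-chlorophenyl group in the 4-chlorophenyl member, a cyclopentyl group in the cyclopentyl member. On the left-hand side it stands directly on an atom whose bond breaks. On the right-hand side it stands on that same atom, the charged end of the chain, and carbon dioxide holds no part of it.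

Reaction energies are ranked with their signs, the more negative being the lower, and not ranked at 1.0 kcal/mol or less apart; neither kind of energy has structures of its own: structures and harmonic frequencies are those of B3LYP-D3(BJ)/def2-SVP; one definition serves both members: right-hand side less left-hand side, taken between the separate, relaxed molecules of the two sides; neither the level nor the medium changes: each number is a reaction energy at B3LYP-D3(BJ)/def2-SVP in the gas phase; free energy is meant at 298.15 K, with each molecule as an ideal gas at 1 atm; both reactions split one molecule into two; the entropy gained with the new free motion enters only the free energy, with a minus sign.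

Taken in electronic energy, the reaction energy is 44.4 kcal/mol in the 4-chlorophenyl member's case and 50.6 kcal/mol in the cyclopentyl member's; the 4-chlorophenyl member's reaction energy is the lower of the two, by 6.2 kcal/mol.

In free energy the 4-chlorophenyl member shows a reaction energy of 28.0 kcal/mol, the cyclopentyl member one of 34.1 kcal/mol, so that the 4-chlorophenyl member lies 6.1 kcal/mol lower.

Subtracting the 4-chlorophenyl member's reaction energy from the cyclopentyl member's gives the energy of a formal exchange: the cyclopentyl member's reaction forwards, the 4-chlorophenyl member's backwards.

As the kind of energy changes, the 4-chlorophenyl member's reaction energy shifts by -16.4 kcal/mol, the cyclopentyl member's by -16.5 kcal/mol: the difference goes from +6.2 kcal/mol to +6.1 kcal/mol, a change of 0.1 kcal/mol.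

For this class the count runs over 86 pairs, which draw on 41 reactions: a pair's difference changes by a median of 0.3 kcal/mol, against 16.4 kcal/mol for a reaction energy alone, both as sizes; in eight pairs out of ten the change is 0.7 kcal/mol or less; 49 pairs can be ranked in electronic energy, and in free energy the ranking is unchanged in 44, reversed in none and lost, as too close, in 5; that count includes this pair.

For a pair of the class that was not counted, estimate the difference in free energy by the one in electronic energy; eight times out of ten the two lie within 0.7 kcal/mol; the ranking is kept in 44 of 49 ranked pairs; one reaction energy alone shifts by 16.4 kcal/mol in the median, at least double the 0.3 kcal/mol of a difference; the 0.7 kcal/mol reflects how the differences scatter, not how accurate the harmonic treatment is.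

Held against that rule, this pair's difference changes by 0.1 kcal/mol, within the rule's 0.7 kcal/mol; the 4-chlorophenyl member stays the lower member, in electronic energy and in free energy.

How often such an estimate holds was counted on some computed cases of the class; for further cases it may hold less often.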